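Which bonds are made and broken in the step `CC[N:1]=[N+:4]=[N-:8].CCS(=O)(=O)[C:2]#[N:7]>>CCS(=O)(=O)[c:2]1[n:1](CC)[n:4][n:8][n:7]1`, and how does this step stand within its class?

The step drawn here, read from left to right, is a 1,3-dipolar cycloaddition of an organic azide to a cyano group.

Two bonds have to be made, N1-C2 and N8-N7. No pair of atoms bonded on the left is parted on the right. The left side holds two molecules. Ethyl azide is a chain of three nitrogens, N1, N4 and N8: the ethyl group sits on N1, N4 bears the formal positive charge and N8 the formal negative charge. Ethanesulfonyl cyanide has the cyano group C2-N7, a triple bond as drawn, and C2 is bonded to the sulfur of a sulfonyl group that carries two oxygens and a second ethyl group. The right side holds one molecule, a neutral tetrazole with a five-membered ring of C2, N1, N4, N8 and N7: four nitrogens and one carbon, with no formal charges. C2-N7 is a ring bond here, as is N4-N8. In the ring, the ethyl group stands on N1 and the sulfonyl group on C2, two neighbouring ring atoms.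

The two levels differ in how the energy is computed, not in the structures: the geometries are those of B3LYP-D3(BJ)/def2-SVP; the comparison is of electronic energies in the gas phase; each reaction energy is taken between the separate, relaxed molecules of the two sides. At M06-2X/def2-TZVP this step's reaction energy is -41.2 kcal/mol; at ωB97M-V/def2-TZVP it is -43.8 kcal/mol: the reaction energy shifts by -2.6 kcal/mol. Within the class, over 31 counted steps, shifts run from -4.2 kcal/mol to -2.4 kcal/mol in eight cases of ten, with a median of -3.2 kcal/mol; this step is among those counted and lies inside that span. On a further step of the class, the estimate of the reaction energy at ωB97M-V/def2-TZVP is the value at M06-2X/def2-TZVP less 3.2 kcal/mol, allowing 1.0 kcal/mol, that span's farthest reach from its median; the margin is on the shift between the two levels alone, not on how accurate either level is. For this step the rule yields -41.2 kcal/mol less 3.2 kcal/mol, that is -44.4 kcal/mol; the value computed at ωB97M-V/def2-TZVP is -43.8 kcal/mol, 0.6 kcal/mol away, inside the margin; taken over unchanged, the value at M06-2X/def2-TZVP would lie 2.6 kcal/mol from the one at ωB97M-V/def2-TZVP.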